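`CC(C)(C)[C:3]([CH+][C:6](C)=[CH2:9])=[CH2:2]`

Bonds to account for: C9-C2 has to be made, and it is the one new bond drawn in this step. Nothing is drawn as broken outright. C3-C2 drops to a single bond, and C9-C6 drops to a single bond. The whole change as drawn:

`CC(C)(C)[C:3]([CH+][C:6](C)=[CH2:9])=[CH2:2]>>CC(C)(C)[C:3]1=C[C+:6](C)[CH2:9][CH2:2]1`

As drawn, from left to right, this step is a 4 pi electrocyclic ring closure of a pentadienyl cation.

Reading the left side: the chain runs C2, C3, an unlabelled methine carbon, C6, C9. C2 and C9 are the two methylene ends. C2 is doubly bonded to C3, and C9 is doubly bonded to C6. C3 carries the tert-butyl group and C6 carries a methyl group. Those two groups are the only substituents on the chain. The plus sign sits on the methine carbon, between C3 and C6.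

Reading the right side: the plus sign sits on C6, which still has its methyl group, and C3 keeps the tert-butyl group. C3 now has a double bond to the methine carbon. The chain ends are joined by C9-C2, so a ring closes. The drawn product has a five-membered ring. Its ring atoms are C2, C3, the methine carbon, C6 and C9.

What is left to the calculation is the energy along the path and the place of the transition state on it. Conventions for these notes: what follows is electronic energy at B3LYP-D3(BJ)/def2-SVP in the gas phase wherever nothing else is named, with each barrier counted from the minimum at the reactant end of the path. Likewise for the bonds: by bond order is meant the Wiberg bond order in the IAO basis.

The pair to watch all along is C9 and C2, the two methylene ends. The length and the bond order between them are the readings to note at each point. At 1% of the stretch of the path in which the bonds change the electronic energy at B3LYP-D3(BJ)/def2-SVP in the gas phase is 0.8 kcal/mol above the minimum at the reactant end of the path, with C9-C2 at 2.76 Å (bond order 0.17).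

Where does the transition state lie? The transition state comes at 25% of the stretch of the path in which the bonds change.

How high is it? The climb comes out as a barrier in electronic energy above the minimum at the reactant end of the path at B3LYP-D3(BJ)/def2-SVP in the gas phase that comes to 1.7 kcal/mol, and right beside it stands a barrier in electronic energy above the minimum at the reactant end of the path at ωB97M-V/def2-TZVP//B3LYP-D3(BJ)/def2-SVP in the gas phase that comes to 1.4 kcal/mol.

How far has the bond change come at that saddle point? Judged by how far the bond change has come at the transition state, 17% (under 40% early, over 60% late), the transition state is early; the per cent of the stretch says where it lies on the way, which is another measure.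

The path has a single stage.

At what point of the stretch is C9-C2 half changed? C9-C2 is half changed at 54% of the stretch of the path in which the bonds change.

Back to C9 and C2 once more, now near the close of the stretch. At 99% of the stretch of the path in which the bonds change the electronic energy at B3LYP-D3(BJ)/def2-SVP in the gas phase is 30.6 kcal/mol below the minimum at the reactant end of the path, with C9-C2 at 1.57 Å (bond order 0.96). At 99% of that stretch the path is not yet at its end: the energy there lies 10.5 kcal/mol above the minimum at the product end of the path. The step as a whole has a reaction energy of -41.1 kcal/mol in electronic energy between the minima at the two ends of the path at B3LYP-D3(BJ)/def2-SVP in the gas phase.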